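`C1CC12[CH:7]=[CH:2][CH:3]=[CH:6]2.FC(F)[CH:8]=[O:4]`

Six atoms, C7, C2, C3, C6, O4 and C8, make up the ring in which the bonds change in `C1CC12[CH:7]=[CH:2][CH:3]=[CH:6]2.FC(F)[CH:8]=[O:4]>>FC(F)[C@@H:8]1[C@H:7]2C3(CC3)[C@H:6]([CH:3]=[CH:2]2)[O:4]1`. As drawn, from left to right, this step is a hetero-Diels-Alder reaction of a diene with a heterodienophile. The diene is a five-membered carbon ring with a spiro cyclopropane on the carbon that joins C7 and C6. C7 and C6 are the ends of the diene, and C2 and C3 are its inner carbons. In the aldehyde, C8 carries the difluoromethyl group and is double-bonded to O4. Reading the product against these two molecules, C7-C8 forms and C6-O4 forms. C2-C3 rises to a double bond. C7-C2 drops to a single bond, C3-C6 drops to a single bond, and C8-O4 drops to a single bond. The transition state between the two ends is endo, with the difluoromethyl group as the reference.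

What number stands for the barrier of this one saddle point? And how far does that number move when the kind of energy changes? One convention serves from here on: energies are given in electronic energy at ωB97M-V/def2-TZVP//B3LYP-D3(BJ)/def2-SVP in the gas phase and a barrier is counted from the separated molecules, unless something else is named. For the saddle point the calculation finds a barrier of 14.5 kcal/mol at ωB97M-V/def2-TZVP//B3LYP-D3(BJ)/def2-SVP in the gas phase, in electronic energy, above the separated molecules. This bare electronic energy is the start of the ladder.

The first correction brings in the zero-point energy, and the step then carries a barrier of 16.3 kcal/mol at ωB97M-V/def2-TZVP//B3LYP-D3(BJ)/def2-SVP in the gas phase, in electronic energy with zero-point energy, above the separated molecules. For the same correction on the geometry level, going from electronic energy to electronic energy with zero-point energy at B3LYP-D3(BJ)/def2-SVP in the gas phase raises the barrier, counted from the separated molecules, by 1.8 kcal/mol. Enthalpy is the next rung, where the step has a barrier of 15.4 kcal/mol at ωB97M-V/def2-TZVP//B3LYP-D3(BJ)/def2-SVP in the gas phase, in enthalpy, above the separated molecules. Here too the correction can be read on its own: going from electronic energy to enthalpy at B3LYP-D3(BJ)/def2-SVP in the gas phase moves the barrier, counted from the separated molecules, by 0.9 kcal/mol: the two values count as about the same.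

The next rung carries a barrier of 29.6 kcal/mol at ωB97M-V/def2-TZVP//B3LYP-D3(BJ)/def2-SVP in the gas phase, in free energy (harmonic, 1 atm), above the separated molecules. Taken as a shift, going from electronic energy to free energy (harmonic, 1 atm) at B3LYP-D3(BJ)/def2-SVP in the gas phase raises the barrier, counted from the separated molecules, by 15.1 kcal/mol.

The vibrations can also be handled differently. The treatment of low modes after Grimme gives each vibration an entropy between that of a harmonic oscillator and that of a free rotor, closer to the rotor the softer the vibration, and it leaves zero-point energy and enthalpy harmonic. With that treatment the step has a barrier of 29.9 kcal/mol at ωB97M-V/def2-TZVP//B3LYP-D3(BJ)/def2-SVP in the gas phase, in free energy (low modes after Grimme, 1 atm), above the separated molecules. As a shift, going from electronic energy to free energy (low modes after Grimme, 1 atm) at B3LYP-D3(BJ)/def2-SVP in the gas phase raises the barrier, counted from the separated molecules, by 15.4 kcal/mol.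

A change of standard state closes the ladder. The harmonic form then comes out as a barrier of 27.7 kcal/mol at ωB97M-V/def2-TZVP//B3LYP-D3(BJ)/def2-SVP in the gas phase, in free energy (harmonic, 1 M), above the separated molecules. The treatment after Grimme comes out as a barrier of 28.0 kcal/mol at ωB97M-V/def2-TZVP//B3LYP-D3(BJ)/def2-SVP in the gas phase, in free energy (low modes after Grimme, 1 M), above the separated molecules.

Where does the step lead? The step ends with a reaction energy of -10.0 kcal/mol at ωB97M-V/def2-TZVP//B3LYP-D3(BJ)/def2-SVP in the gas phase, in electronic energy, between the minima at the two ends of the path. The path also carries a reaction energy of -5.4 kcal/mol at B3LYP-D3(BJ)/def2-SVP in the gas phase, in electronic energy, between the minima at the two ends of the path.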